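What can anyone know about this step before a single energy exists? The forecaster could see the two structures and the bonds that change, but it could see no number of the calculation. The step as drawn is `Cl[C:7]1=[CH:6][CH:3]=[CH:9]CC1.COC(=O)[C:4]#[C:8]C(F)(F)F>>COC(=O)[C:4]1=[C:8](C(F)(F)F)[C@:7]2(Cl)CC[C@H:9]1[CH:3]=[CH:6]2`. The step drawn here, read from left to right, is a Diels-Alder reaction with an alkyne as the dienophile. Turning an acyl group about its bond to the alkyne carbon can give more than one saddle point, and only one of them is given here, so its barrier is not shown to be the lowest; in a check of twelve reactions of ester and ketone alkynes (b3lyp-d3bj with def2-svp, three starts each, one group turned) two or three were found, the next about as high as the lowest on ten. Partner A is `Cl[C:7]1=[CH:6][CH:3]=[CH:9]CC1`, which bears C3, C6, C7 and C9, and partner B is `COC(=O)[C:4]#[C:8]C(F)(F)F`, which bears C4 and C8.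

What do the structures themselves settle? Partner A has a ring of six carbons and carries its chlorine on C7. C7 is double-bonded to C6, C3 is double-bonded to C9, and C6 and C3 are joined by a single bond. Two methylene groups close the ring between C9 and C7. In partner B, C4 bears the ester group and C8 bears the trifluoromethyl group. In the product, C7-C8 forms and C9-C4 forms. C6-C3 rises to a double bond, C7-C6 drops to a single bond, and C3-C9 drops to a single bond. The triple bond between C4 and C8 ends as a double bond. That much is drawing; everything beyond it has to be estimated or calculated.

How high should the climb be? The forecaster reasoned that a diene held in a ring should pay a small price to reach the transition state. It thought that the ester and trifluoromethyl groups should make the alkyne a good partner. It judged the chlorine to be a mild perturbation of the diene. From these points the forecaster concluded that the barrier should lie in the range of activated thermal cycloadditions of cyclic dienes.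

Should the two new bonds be equal? The forecaster reasoned that they should differ. It argued that the quaternary centre at C7 and the trifluoromethyl group on C8 should make C7-C8 the more substituted pairing. It also thought that the chlorine should shift the frontier density of the diene toward C9. C9-C4 was thought to be the more advanced of the two, and C7-C8 was expected to be the longer at the transition state.

Where on the path should that transition state stand? The forecaster reasoned that the barrier it had in mind and a clearly exothermic ring closure should put the forming bonds roughly midway between van der Waals contact and a full single bond. It concluded that the transition state should be central.

Now to what the calculation can answer, starting with energy. What follows is electronic energy at ωB97X-D/def2-TZVP on geometries from B3LYP-D3(BJ)/def2-SVP in the gas phase, with each barrier counted from the separated molecules, wherever nothing else is named. Between the two ends of the step, the calculation places a reaction energy that comes to -52.8 kcal/mol between the separate, relaxed molecules of the two sides, in electronic energy at ωB97X-D/def2-TZVP//B3LYP-D3(BJ)/def2-SVP in the gas phase. Does one method settle the height of the climb? On the geometries optimised at B3LYP-D3(BJ)/def2-SVP, the saddle point's and those of the minima on both sides, the barrier in electronic energy above the separated molecules in the gas phase comes to 8.8 kcal/mol at B3LYP-D3(BJ)/def2-SVP, 13.2 kcal/mol at B3LYP-D3(BJ)/def2-TZVP, 12.7 kcal/mol at M06-2X/6-311+G(d,p), 14.7 kcal/mol at ωB97X-D/def2-SVP and 18.9 kcal/mol at ωB97X-D/def2-TZVP. The blind forecast of 18.0 kcal/mol for the barrier in electronic energy above the separated molecules at ωB97X-D/def2-TZVP//B3LYP-D3(BJ)/def2-SVP in the gas phase lies 0.9 kcal/mol under the calculated value and counts as a hit.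

Does the path pause anywhere on the way? The path runs in one stage. The reacting atoms C7, C6, C3, C9, C4 and C8 form a ring of six atoms at the transition state. What, then, are the distances across that ring? The optimised saddle point has C7-C8 measuring 2.33 Å at the transition state. The forecast of 2.35 Å for C7-C8 is 0.02 Å longer than the calculated value and counts as a hit. Across the ring, the same structure has C9-C4 measuring 2.30 Å. For the second distance, the forecast of 2.15 Å for C9-C4 is 0.15 Å shorter than the calculated value and counts as a hit. A yardstick comes from the far end of the path, with C7-C8 measuring 1.53 Å at the product end of the path and C9-C4 measuring 1.52 Å.

Distances alone leave open how much bonding is present, so bond orders have to be asked for. The bond orders are of Wiberg's kind, in the IAO basis and the charges are IAO charges, at B3LYP-D3(BJ)/def2-SVP. The saddle point has C7-C8 with a bond order of 0.27 at the transition state and C9-C4 with a bond order of 0.26. Around the diene carbons it shows C6-C3 with a bond order of 1.33, C7-C6 with a bond order of 1.48 and C3-C9 with a bond order of 1.53. Between the alkyne carbons stands C8-C4 with a bond order of 2.40.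

Which pair of frontier orbitals lies closer, and which way does charge run? The gap from the HOMO of partner B to the LUMO of partner A at B3LYP-D3(BJ)/def2-SVP, 7.3 eV, is larger than the gap from the HOMO of partner A to the LUMO of partner B at B3LYP-D3(BJ)/def2-SVP, 3.8 eV. Partner A has given up 0.20 e of charge at the transition state, and partner B has taken up 0.20 e of charge at the transition state.

One question remains: how far along the path does the saddle point lie? C7-C8 stands at 27% of its change in bond order at the transition state, and C9-C4 stands at 26% of its change in bond order. C7-C8 and C9-C4 are about equally far along at the transition state. On average the two forming bonds stand at 27% of their change in bond order at the transition state. The blind forecast that the transition state would be central does not hold: the transition state is early.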